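Two aryl groups flank the reacting chain in the structures as drawn, `Clc1cccc([C:2](=[CH2:5])[N-:4][N+:9]#[C:3]c2ccccc2)c1>>Clc1cccc([C:2]2=[N:4][N:9]=[C:3](c3ccccc3)[CH2:5]2)c1`: a meta-chlorophenyl ring on C2 and an unsubstituted phenyl ring on C3. The step drawn here, read from left to right, is a 1,5-electrocyclisation of an N-vinyl nitrile imine.

The reactant is an open chain of five heavy atoms: C5, C2, N4, N9 and C3. C5 is a terminal methylene carbon with two hydrogens and no other substituent, joined to C2 by a double bond. C2 bears the meta-chlorophenyl ring and is joined by a single bond to N4, which carries the formal negative charge. N4 is bonded to N9, which carries the formal positive charge, and N9 is joined to C3 by a triple bond. C3 has the phenyl ring as its one substituent. The two ends of the chain are C5 and C3, and these are the atoms that become bonded.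

Four bonds change. C3-C5 forms, and it is the one new bond between atoms that were previously unconnected. N4-C2 rises to a double bond. C2-C5 drops to a single bond. C3-N9, a triple bond in the reactant, is a double bond in the product. No bond breaks, no hydrogen moves, and the bonds of both aryl rings stay as drawn.

The product is neutral and holds a new five-membered ring of three carbons and two adjacent nitrogens. In that ring, C5 is a methylene group linking C2 and C3, C2 bears the meta-chlorophenyl ring, and C3 bears the phenyl ring.

Barriers from the reactant at its lowest located minimum, in electronic energy, in the gas phase, on geometries optimised at B3LYP-D3(BJ)/def2-SVP. The barrier of this step: 18.0 kcal/mol at B3LYP/def2-SVP; 16.2 kcal/mol at B3LYP-D3(BJ)/def2-SVP; the move, -1.8 kcal/mol. Of its class 52 steps are computed alike: for them that move has a median of -1.8 kcal/mol, and eight of ten lie between -2.0 kcal/mol and -1.2 kcal/mol: this step lies inside that span. A next step of this class computed alike: its barrier at B3LYP/def2-SVP plus the class's median, give or take 0.6 kcal/mol, is what to expect at B3LYP-D3(BJ)/def2-SVP: it held in eight of ten or more of these steps. For this step the sum is 16.2 kcal/mol and the barrier at B3LYP-D3(BJ)/def2-SVP 16.2 kcal/mol: 0.0 kcal/mol apart, within the allowance; taken as it is, the barrier at B3LYP/def2-SVP misses that at B3LYP-D3(BJ)/def2-SVP by 1.8 kcal/mol; this step is one of the 52 steps counted.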